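The difluoromethyl member: `CS[C:6](=[S:3])[O:4][C:9]1(C(F)F)CCC[CH2:7]1>>CS[C:6]([SH:3])=[O:4].FC(F)[C:9]1=[CH:7]CCC1`. The trifluoromethyl member: `CS[C:6](=[S:3])[O:4][C:9]1(C(F)(F)F)CCC[CH2:7]1>>CS[C:6]([SH:3])=[O:4].FC(F)(F)[C:9]1=[CH:7]CCC1`. Read from left to right, both reactions drawn here are of one class: each is a Chugaev elimination.

The difluoromethyl member and the trifluoromethyl member both start from a methyl xanthate of a tertiary cyclopentanol. In each reactant, C6 carries a methylthio group, a double bond to S3 and a single bond to O4, and O4 links C6 to the ring carbon C9. C7 is a ring neighbour of C9 and bears H7. In both reactions the H7-S3 bond forms, while the H7-C7 and C9-O4 bonds break. C7-C9 rises to a double bond, O4-C6 rises to a double bond, and C6-S3 drops to a single bond. At the transition state, H7, S3, C6, O4, C9 and C7 form a ring of six atoms. The one group changed sits directly on C9: it is the difluoromethyl group in the difluoromethyl member and the trifluoromethyl group in the trifluoromethyl member. None of its own bonds forms or breaks. Both reactions give the monomethyl ester of dithiocarbonic acid, which bears the former H7 on S3, and a cyclopentene with its double bond between C7 and C9 and the changed group on C9.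

A barrier means, for both members, the height above the reactant at its lowest located minimum; the geometries come from B3LYP-D3(BJ)/def2-SVP for both kinds of energy, the harmonic frequencies from the same level; a gap is called only where it is larger than 1.0 kcal/mol; the barriers are given at B3LYP-D3(BJ)/def2-SVP, in the gas phase, all of them; for the free energies every molecule counts as an ideal gas at 1 atm and 298.15 K. The barriers in electronic energy are 27.6 kcal/mol for the difluoromethyl member and 29.0 kcal/mol for the trifluoromethyl member: the difluoromethyl member has the lower barrier, by 1.4 kcal/mol. The difluoromethyl member's barrier stands at 23.1 kcal/mol and the trifluoromethyl member's at 24.2 kcal/mol in free energy: the difluoromethyl member has the lower barrier, by 1.1 kcal/mol. From electronic energy to free energy the difluoromethyl member's barrier moves by -4.5 kcal/mol and the trifluoromethyl member's by -4.8 kcal/mol; taken as the trifluoromethyl member's barrier less the difluoromethyl member's, the gap is +1.4 kcal/mol in electronic energy and +1.1 kcal/mol in free energy, a move of 0.3 kcal/mol. Taking the counted pairs of the class together, 119 pairs of 134 reactions, the same change of the kind of energy moves a barrier by 5.3 kcal/mol in the median and a pair's gap by 0.7 kcal/mol, sizes without sign; eight of ten gaps move by 1.5 kcal/mol or less; of the 86 pairs with a called gap in electronic energy the order is the same in free energy for 69, the other way round for none and too close to call for 17; this pair is one of those counted. Should a further pair of this class come up, the gap in electronic energy stands for the gap in free energy, give or take 1.5 kcal/mol in eight cases of ten; a barrier by itself moves by 5.3 kcal/mol in the median, at least twice as far as a gap (0.7 kcal/mol); the 1.5 kcal/mol comes from the spread of the gaps' moves and says nothing of the error of the harmonic treatment. For this pair the gap's move is 0.3 kcal/mol: within the 1.5 kcal/mol that covers eight cases of ten; the pair's order holds: the difluoromethyl member has the lower barrier in electronic energy and in free energy.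

How often such an estimate holds was counted on some computed cases of the class; for further cases it may hold less often.

B3LYP-D3(BJ)/def2-SVP puts the electronic barriers too low: on the same geometries ωB97M-V/def2-TZVP gives 33.8 kcal/mol for the difluoromethyl member and 36.1 kcal/mol for the trifluoromethyl member.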